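The trifluoromethyl member: `C[C@H]1[C@H](C(F)(F)F)[C@@H:4]2[CH:7]=[CH:2][C@H:6]1[N:9]=[N:8]2>>C[C@H]1[C@H](C(F)(F)F)[CH:4]=[CH:7][CH:2]=[CH:6]1.[N:9]#[N:8]`. The methylsulfonyl member: `C[C@H]1[C@H](S(C)(=O)=O)[C@@H:4]2[CH:7]=[CH:2][C@H:6]1[N:9]=[N:8]2>>C[C@H]1[C@H](S(C)(=O)=O)[CH:4]=[CH:7][CH:2]=[CH:6]1.[N:9]#[N:8]`.

Taken from left to right as drawn, each of the two reactions is a retro-Diels-Alder loss of dinitrogen from the bridged adduct of an azine and an alkene or allene.

In the trifluoromethyl member and the methylsulfonyl member alike, the bonds named here lie among the same labelled atoms: C2, C4, C6, C7, N8 and N9. Each left-hand side is one bridged molecule built on a six-membered carbon ring. Within that ring, C7 and C2 share a double bond, while N8 and N9, doubly bonded to each other, form a bridge from C4 to C6. Each right-hand side holds two molecules: a cyclohexadiene and dinitrogen. C6-N9 and N8-C4 break. C4-C7 and C6-C2 each rise to a double bond, C7-C2 drops to a single bond, and N9-N8 rises to a triple bond. The one changed group is the trifluoromethyl group in the trifluoromethyl member and the methylsulfonyl group in the methylsulfonyl member. On the left-hand side it stands on the unlabelled ring carbon bonded to C4, next to an atom whose bonds change. On the right-hand side it stands on that carbon still, next to C4 as an end of the diene.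

Lower means further towards the negative; at 1.0 kcal/mol or less apart, two reaction energies are too close to call; right-hand side less left-hand side, taken between the separate, relaxed molecules of the two sides: that is either member's reaction energy; the reaction energies compared are electronic ones, for the gas phase; the four numbers rest on the structures optimised at B3LYP-D3(BJ)/def2-SVP.

At M06-2X/def2-TZVP the trifluoromethyl member shows a reaction energy of -38.8 kcal/mol, the methylsulfonyl member one of -43.1 kcal/mol: the methylsulfonyl member is lower in reaction energy by 4.3 kcal/mol.

For the reaction energy at ωB97M-V/def2-TZVP the calculation returns -36.9 kcal/mol for the trifluoromethyl member and -40.8 kcal/mol for the methylsulfonyl member, so that the methylsulfonyl member lies 3.9 kcal/mol lower.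

Run the methylsulfonyl member's reaction forwards and the trifluoromethyl member's backwards, on paper: the energy of that exchange is the methylsulfonyl member's reaction energy less the trifluoromethyl member's.

From M06-2X/def2-TZVP to ωB97M-V/def2-TZVP, +1.9 kcal/mol is the shift of the trifluoromethyl member's reaction energy and +2.3 kcal/mol that of the methylsulfonyl member's; the difference between the two changes by 0.4 kcal/mol, from -4.3 kcal/mol to -3.9 kcal/mol.

From 385 reactions of this class 416 pairs were formed and counted: the median shift of a reaction energy is 2.0 kcal/mol in size, the median change of a difference 0.2 kcal/mol; eight in ten differences change by 0.3 kcal/mol or less; 201 pairs can be ranked at M06-2X/def2-TZVP, and at ωB97M-V/def2-TZVP the ranking is unchanged in 183, reversed in none and lost, as too close, in 18; the pairs counted for the class include this pair.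

If a further pair from the class is to be judged, the difference at ωB97M-V/def2-TZVP can be put equal to the one at M06-2X/def2-TZVP, a rule that is off by 0.3 kcal/mol or less eight times out of ten; the lower member stays the lower in 183 of 201 pairs that can be ranked; a difference changes by 0.2 kcal/mol in the median, a reaction energy on its own shifts by 2.0 kcal/mol: at least twice as much; whether either level is right in itself, these counts do not say.

The rule, applied to this pair, misses by 0.4 kcal/mol, outside the 0.3 kcal/mol allowed; the ranking is the same both times: the methylsulfonyl member lies lower at M06-2X/def2-TZVP and at ωB97M-V/def2-TZVP.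

How often such an estimate holds was counted on some computed cases of the class; for further cases it may hold less often.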